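Question: how high is the barrier of the cycloaddition of `[N-:3]=[N+:6]=[N:7]c1cccc(Cl)c1` to `[CH2:2]=[CH:1]C(N)=O`, and how does the number differ among the levels of theory applied to one set of optimised structures?

At the saddle point the reacting atoms form a ring of five atoms: N7, N6 and N3 of the azide, C1 and C2 of the alkene. The labelled reaction is `Clc1cccc([N:7]=[N+:6]=[N-:3])c1.NC(=O)[CH:1]=[CH2:2]>>NC(=O)[C@H:1]1[N:7](c2cccc(Cl)c2)[N:6]=[N:3][CH2:2]1`. N7 is the azide nitrogen that carries the chlorophenyl ring, N6 is the central nitrogen with the formal positive charge, and N3 is the terminal nitrogen with the formal negative charge. C1 is the alkene carbon that bears the amide group, and C2 is the methylene end. Two bonds form: N7-C1 closes, and N3-C2 closes. C1-C2 drops to a single bond, and N7-N6 drops to a single bond as well. The product `NC(=O)[C@@H]1CN=NN1c1cccc(Cl)c1` is drawn without formal charges. At the saddle point the amide carbonyl group is s-trans to the reacting C1-C2 double bond. Its geometry, and those of the minima on both sides, were optimised at B3LYP-D3(BJ)/def2-SVP in the gas phase; every other level is a single point on those structures.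

What is open: how high is the barrier at the geometry's own level? What does each other level make of it? By how much does each differ from the geometry's own level?

A convention comes before the energies: unless something else is named, an energy here is an electronic energy at B3LYP-D3(BJ)/def2-SVP in the gas phase, and a barrier is counted from the separated molecules.

For the barriers, keeping the structures of the saddle point and of the minima on both sides as B3LYP-D3(BJ)/def2-SVP gave them, the barrier in electronic energy above the separated molecules in the gas phase is 11.0 kcal/mol at B3LYP-D3(BJ)/def2-SVP, 18.7 kcal/mol at B3LYP/def2-SVP, 15.2 kcal/mol at B3LYP-D3(BJ)/def2-TZVP, 17.9 kcal/mol at ωB97M-V/def2-TZVP and 15.3 kcal/mol at ωB97X-D/def2-SVP.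

Next the reaction energies. The geometry's own level yields a reaction energy of -29.0 kcal/mol in electronic energy between the separate, relaxed molecules of the two sides at B3LYP-D3(BJ)/def2-SVP in the gas phase. The second level has a reaction energy of -20.9 kcal/mol in electronic energy between the separate, relaxed molecules of the two sides at B3LYP/def2-SVP//B3LYP-D3(BJ)/def2-SVP in the gas phase. The third comes to a reaction energy of -22.3 kcal/mol in electronic energy between the separate, relaxed molecules of the two sides at B3LYP-D3(BJ)/def2-TZVP//B3LYP-D3(BJ)/def2-SVP in the gas phase. The fourth has a reaction energy of -31.5 kcal/mol in electronic energy between the separate, relaxed molecules of the two sides at ωB97M-V/def2-TZVP//B3LYP-D3(BJ)/def2-SVP in the gas phase. The fifth has a reaction energy of -36.0 kcal/mol in electronic energy between the separate, relaxed molecules of the two sides at ωB97X-D/def2-SVP//B3LYP-D3(BJ)/def2-SVP in the gas phase.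

Now the shifts, in the same order of levels. In electronic energy in the gas phase, the change from B3LYP-D3(BJ)/def2-SVP to B3LYP/def2-SVP//B3LYP-D3(BJ)/def2-SVP raises the barrier, counted from the separated molecules, by 7.7 kcal/mol. In electronic energy in the gas phase, the change from B3LYP-D3(BJ)/def2-SVP to B3LYP-D3(BJ)/def2-TZVP//B3LYP-D3(BJ)/def2-SVP raises the barrier, counted from the separated molecules, by 4.2 kcal/mol. In electronic energy in the gas phase, the change from B3LYP-D3(BJ)/def2-SVP to ωB97M-V/def2-TZVP//B3LYP-D3(BJ)/def2-SVP raises the barrier, counted from the separated molecules, by 6.9 kcal/mol. In electronic energy in the gas phase, the change from B3LYP-D3(BJ)/def2-SVP to ωB97X-D/def2-SVP//B3LYP-D3(BJ)/def2-SVP raises the barrier, counted from the separated molecules, by 4.3 kcal/mol.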